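`C[C:2](C)([CH2:7]C1OCCO1)[N+:9](=[O:1])[O-:8]`

Let us start with what stands on the board. C2 carries two methyl groups, the nitro group through N9, and C7, and it holds no hydrogen of its own. C7 is a methylene carbon, and H7 is one of its two hydrogens. The remaining substituent on C7 is a dioxolane ring, attached through the ring carbon that bears both oxygens. That ring has five atoms: two oxygens, two methylene carbons and the carbon between the oxygens. In the nitro group, N9 has a formal positive charge, O1 is drawn double to it, and O8 is drawn single to it with the formal negative charge.

Written out, the step is `C[C:2](C)([CH2:7]C1OCCO1)[N+:9](=[O:1])[O-:8]>>C[C:2](C)=[CH:7]C1OCCO1.[N:9](=[O:1])[OH:8]`.

As drawn, from left to right, this step is a five-centre loss of nitrous acid from a nitroalkane.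

Now we read the two sides against each other. Three bonds form or break as drawn: one forms and two break. H7-O8 forms, while H7-C7 and C2-N9 break. C7-C2 rises to a double bond in the alkene. N9-O1 is drawn double and N9-O8 is drawn single on both sides, and the drawing alone tells us nothing more about those two. The dioxolane ring stays on C7, and the two methyl groups stay on C2. One fragment holds N9, O1, O8 and H7, and the other holds the alkene.

That is what the drawing offers, and the calculation takes over from here. The level is B3LYP-D3(BJ)/def2-SVP in the gas phase, the energies are given in electronic energy and a barrier is counted from the minimum at the reactant end of the path, unless something else is named. Charges are IAO charges and bond orders are Wiberg bond orders in the IAO basis.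

We watch H7 between C7 and O8, and N9 on C2. The point at 26% of the stretch of the path in which the bonds change has an electronic energy at B3LYP-D3(BJ)/def2-SVP in the gas phase of 19.9 kcal/mol above the minimum at the reactant end of the path, with 2.00 Å for H7-O8 (bond order 0.03), 1.10 Å for H7-C7 (0.89), 1.95 Å for C2-N9 (0.57).

The path has a single stage.

Where on the path does the transition state lie? The transition state is reached at 81% of the stretch of the path in which the bonds change.

How high does it stand? The step has a barrier that comes to 43.0 kcal/mol above the minimum at the reactant end of the path, in electronic energy at B3LYP-D3(BJ)/def2-SVP in the gas phase. Right beside it stands a barrier that comes to 46.3 kcal/mol above the minimum at the reactant end of the path, in electronic energy at ωB97M-V/def2-TZVP//B3LYP-D3(BJ)/def2-SVP in the gas phase.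

How far along are the bonds at that place? Early or late is judged here by the bond orders: on average the three forming and breaking bonds have come 63% of their way at the transition state (early under 40%, late over 60%), which makes it late; the place on the way, in per cent of the stretch, is a second measure.

Back to H7, O8 and C2-N9 once more. The point at 99% of the stretch of the path in which the bonds change has an electronic energy at B3LYP-D3(BJ)/def2-SVP in the gas phase of 33.5 kcal/mol above the minimum at the reactant end of the path, with 1.00 Å for H7-O8 (bond order 0.73), 1.77 Å for H7-C7 (0.10), 2.41 Å for C2-N9 (0.05). The point at 99% of that stretch is not the path's end: its energy stands 17.5 kcal/mol above the minimum at the product end of the path. The step as drawn comes with a 16.0 kcal/mol reaction energy between the minima at the two ends of the path, in electronic energy at B3LYP-D3(BJ)/def2-SVP in the gas phase.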